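I start with the rings. A five-membered ring shares an edge with a six-membered ring, and that pair holds a benzene ring through one single bond.

`c1c(C)c[c:5]([CH3:9])[c:7](-[n:3]2[n:8]c(c3c([nH]c(C)[n:2][c:1]32)=O)SC)[c:6]1[CH3:4]`

The five-membered ring holds N3 and N8 side by side, and the ring carbon beside N8 bears a methylthio group. The six-membered ring holds N2, a carbonyl group, and a nitrogen with its hydrogen. A methyl group sits opposite C7 on the benzene ring. The moving part is N3-C7. The energies and coordinates were obtained with the neural network potential OrbMol v2. Next to the axis, N8 is bare, C1 belongs to a fused ring, C5 bears a methyl group and C6 bears a methyl group. The motion is the passage of two joined aromatic rings through a common plane. In the flat form C1 lines up with C5, and N8 with C6.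

The forecaster read the methyl groups on C5 and C6 as blockers of the flat form and put the start close to perpendicular, with a slight tilt from the unequal sides and from weak contacts between methyl hydrogens and the nitrogen lone pairs. Conjugation between N3 and the aryl ring seemed too weak to pay for the crowding. The barrier, the forecaster reasoned, came from forcing both methyl groups past the heterocycle at once. On one side the methyl group on C6 met only the lone pair of N8, a mild contact helped by the wide outer angles of the five-membered ring. On the other side the methyl group on C5 faced C1 and above all N2, which leaned toward the aryl group and made the tighter contact. No ring atom beside N3 bore a substituent, and the methylthio group and the lactam sat too far away to matter, which left the barrier looking moderate. The forecaster pictured the transition state bending the bond at N3 and splaying the methyl groups.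

Now the calculation. I check the shape first. In the form it leaves the angle between the two ring planes is about 75°, at the saddle point 5°, in the form it reaches about 75°. The guess for the twist at the start, 80°, lay about 5° too wide. The torsion angle C1-N3-C7-C6 is -176° in the transition structure.

How high is the pass? Gas-phase electronic energy is meant, counted from the first minimum. I find a saddle point 24.2 kcal/mol above the start. The barrier belongs to one starting conformer. The guess of 10.0 kcal/mol for the barrier turned out 14.2 kcal/mol too low.

I go through the contacts. Where C1 passes C5, the nearest approach is N2···H9 at 2.38 Å. Where N8 passes C6, N8···H4 closes to 2.40 Å in the transition state. Then the bending and the bond. The angle N3-C7-C5 reads 124° in the transition state, against 119° in the form it leaves and 119° in the form it reaches. N3-C7 goes from 1.43 Å in the form it leaves to 1.46 Å at the saddle point and to 1.43 Å in the form it reaches.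

I note the pedigree of these numbers. The potential was trained to match ωB97M-V in def2-TZVPD. The end minus the start comes to 0.0 kcal/mol, and the two count as level. One ring is symmetric about the axis in the drawing, so a turn in the opposite sense brings equivalent atoms together; it was not computed.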